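Notes to self on the fragmentation `[H]/N=[CH:6]\[C:1](N)=[C:7](\O)[O:2]C>>[H]/N=[CH:6]\[O:2]C.N[C:1]#[C:7]O`. Start with what hangs on the reacting atoms in `[H]/N=[CH:6]\[C:1](N)=[C:7](\O)[O:2]C`. C6 is the imine carbon: it carries a hydrogen, is doubly bonded to the imine nitrogen and singly bonded to C1. C1 bears the amino group and is doubly bonded to C7. C7 bears the hydroxyl group and the methoxy oxygen O2. Reading along the chain, C6, C1, C7 and O2 are joined one to the next, so a new C6-O2 bond closes a ring of four atoms, and that ring is the shape of the transition state. The bookkeeping: C6-O2 forms, C1-C6 breaks, C7-O2 breaks. What comes out is `[H]/N=[CH:6]\[O:2]C`, which keeps the imine and now has the methoxy group on C6, and `N[C:1]#[C:7]O`, where C1 and C7 are drawn with a triple bond and still carry the amino and hydroxyl groups.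

What one would expect from the drawings alone. The forecaster reasoned that a four-membered ring of reacting atoms is an unfavourable arrangement for an alkoxy shift, so the barrier should be high. It reasoned that the amino and hydroxyl groups could support negative character on C1 and C7, while the imine nitrogen could support positive character on C6. The forecaster concluded that C1-C6 would loosen first and that O2 would then capture C6. Release of O2 from C7 was expected to finish only after that capture, so the path should show two distinguishable stages over one transition state. The forecaster judged the products to be much less stable than the reactant, so the transition state should look like the products and lie late.

Now along the path. Conventions, stated a single time: energies are given in electronic energy at B3LYP-D3(BJ)/def2-SVP in the gas phase, unless something else is named, and a barrier is counted from the minimum at the reactant end of the path; the charges are IAO charges and the bond orders are of Wiberg's kind, in the IAO basis.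

At the reactant end of the stretch, the things to look at are the gap between C6 and O2 and the two bonds that have to go: at 1% of the stretch of the path in which the bonds change the electronic energy at B3LYP-D3(BJ)/def2-SVP in the gas phase is 25.5 kcal/mol above the minimum at the reactant end of the path, with C6-O2 at 2.34 Å (bond order 0.03), C1-C6 at 1.50 Å (0.97), C7-O2 at 1.39 Å (0.97).

Next thing to check is the top, with the same three bonds in view: at 57% of that stretch the energy is 88.8 kcal/mol, with C6-O2 at 1.57 Å (bond order 0.68), C1-C6 at 1.62 Å (0.74), C7-O2 at 2.03 Å (0.28). The climb to that point is a barrier in electronic energy above the minimum at the reactant end of the path at B3LYP-D3(BJ)/def2-SVP in the gas phase that comes to 88.8 kcal/mol. With the second functional on the same geometries I get a barrier in electronic energy above the minimum at the reactant end of the path at ωB97M-V/def2-TZVP//B3LYP-D3(BJ)/def2-SVP in the gas phase that comes to 92.1 kcal/mol. On the height, the blind forecast of 60.0 kcal/mol for the barrier in electronic energy above the minimum at the reactant end of the path at B3LYP-D3(BJ)/def2-SVP in the gas phase came out 28.8 kcal/mol too low.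

Where does the top sit among the bond changes? The blind forecast that the transition state would be late does not hold: judged by how far the bond changes have come, the transition state is central.

Which bond moves when? Halfway marks are the handiest way to keep this straight. C7-O2 reaches half of its change at 47% of the stretch of the path in which the bonds change, and C6-O2 reaches half of its change at 51% of that stretch. For the carbon-carbon bond, C1-C6 reaches half of its change at 71% of that stretch. The calculation also says that along the path C7-O2 changes before C1-C6. As to the pair the forecaster had ranked, the blind forecast that C1-C6 would change before C6-O2 along the path does not hold: along the path C1-C6 lags behind C6-O2. Concerning the number of stages: the forecast that the path would run in two stages does not hold: along the path the bonds change in one stage.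

Finally the product end, where the question is how the new bond to O2 and the two separating contacts stand once the fragments are nearly apart: at 99% of the stretch of the path in which the bonds change the electronic energy at B3LYP-D3(BJ)/def2-SVP in the gas phase is 58.5 kcal/mol above the minimum at the reactant end of the path, with C6-O2 at 1.37 Å (bond order 1.00), C1-C6 at 2.34 Å (0.08), C7-O2 at 2.59 Å (0.01).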